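The reacting atoms of the triazine `O=C[c:7]1nc[cH:1][n:9][n:8]1` carry different groups: C7 bears a formyl group and is bonded to N8 and to the unlabelled ring nitrogen, and C1 bears only a hydrogen and is bonded to N9. N8 and N9 are bonded to each other, and through them C7 and C1 are linked on one side of the ring. In the alkyne `CC(C)(C=O)[C:6]#[CH:5]`, C5 is the terminal carbon with its hydrogen, and C6 bears a quaternary carbon that holds two methyl groups and a formyl group. The products as drawn are `CC(C)(C=O)[c:6]1[c:7](C=O)nc[cH:1][cH:5]1` and `[N:9]#[N:8]`. Two bonds form, C7-C6 and C1-C5, and two break, C7-N8 and N9-C1. The new ring holds C7, C6, C5 and C1 and the ring atoms of the triazine that carry no label, one carbon and one nitrogen, and N8 and N9 leave as dinitrogen. In that ring the formyl group on C7 and the quaternary carbon on C6 stand on neighbouring atoms.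

The step drawn here, read from left to right, is a Diels-Alder reaction of a triazine or pyridazine with an alkyne in which dinitrogen leaves in the same kinetic step. From the saddle point the path followed at this level leads down to the aromatic ring and dinitrogen and passes the bicyclic adduct's geometry without stopping at a minimum.

What follows is electronic energy at B3LYP-D3(BJ)/def2-SVP in the gas phase, with each barrier counted from the complex of the two partners, wherever nothing else is named. The bond orders are of Wiberg's kind, in the IAO basis. The atoms to look at along the path are C7 and C6, C1 and C5, and the ring nitrogens N8 and N9. In the calculation, once 2% of the stretch of the path in which the bonds change lies behind, the electronic energy at B3LYP-D3(BJ)/def2-SVP in the gas phase has come to 19.1 kcal/mol above the complex of the two partners; C7-C6 measures 2.69 Å (bond order 0.07), C1-C5 measures 2.36 Å (0.12), C7-N8 measures 1.35 Å (1.36), N9-C1 measures 1.35 Å (1.40).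

Where does the transition state lie? The transition state is reached at 17% of the stretch of the path in which the bonds change. Judged by how far the bond changes have come at the transition state, 20% on average (under 40% early, over 60% late), the transition state is early; the per cent of the stretch says where it lies on the way, which is another measure. The climb to the saddle point comes out as a barrier of 26.5 kcal/mol at B3LYP-D3(BJ)/def2-SVP in the gas phase, in electronic energy, above the complex of the two partners, beside a barrier of 29.4 kcal/mol at ωB97M-V/def2-TZVP//B3LYP-D3(BJ)/def2-SVP in the gas phase, in electronic energy, above the complex of the two partners.

Do the four drawn bonds change together or one after the other? Along the path C7-C6 changes before C7-N8, and along the path C1-C5 changes before N9-C1. Along the path C7-N8 and N9-C1 change together. The path runs in two stages through a single transition state, with no minimum between them.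

At what point of the stretch does each of these bonds stand half changed? For the bonds that form, C7-C6 is half changed at 39% of the stretch of the path in which the bonds change, and C1-C5 is half changed at 26% of that stretch. For the bonds that break, C7-N8 is half changed at 66% of that stretch, and N9-C1 is half changed at 67% of that stretch.

One further point takes up N8 with its neighbour C7, and N9 with its neighbour C1. On the computed path, once 99% of the stretch of the path in which the bonds change lies behind, the electronic energy at B3LYP-D3(BJ)/def2-SVP in the gas phase has come to 65.4 kcal/mol below the complex of the two partners; C7-C6 measures 1.43 Å (bond order 1.27), C1-C5 measures 1.41 Å (1.36), C7-N8 measures 2.29 Å (0.09), N9-C1 measures 2.29 Å (0.09). From the point at 99% of that stretch the energy has 32.2 kcal/mol yet to fall to the minimum at the product end of the path. The step has a -97.6 kcal/mol reaction energy at B3LYP-D3(BJ)/def2-SVP in the gas phase, in electronic energy, between the minima at the two ends of the path.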